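The starting molecule `C=C([CH:11]=[O:2])[CH:3]([OH:9])[CH2:8][CH3:10]` carries an aldehyde group and a secondary alcohol bearing an ethyl group, both on the same carbon of a terminal alkene. It goes to the hydroxymethyl enal `C=C([CH2:11][OH:2])[CH:3]=[O:9]` and ethylene `[CH2:10]=[CH2:8]`. The new bonds are C11-H10 and O2-H9. The bonds C10-H10, C8-C3 and O9-H9 break. The reacting atoms form a ring of eight atoms at the transition state. For the ethylene and the enal, at the product end of the path the product molecules lie side by side in one complex.

Reactant end of the path, transition state, product end: in that order, the named atoms' IAO charges, at B3LYP-D3(BJ)/def2-SVP, in e: H10 0.12, 0.11, 0.12; C10 -0.38, -0.27, -0.27; C8 -0.24, -0.34, -0.28; C3 0.10, 0.18, 0.25; O9 -0.55, -0.52, -0.39; H9 0.34, 0.34, 0.34; O2 -0.38, -0.44, -0.54; C11 0.25, 0.10, -0.03.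

C11 is the aldehyde carbon of the starting molecule, bonded to O2 and to the alkene carbon, and it ends as the carbon of the hydroxymethyl group. In the calculation, on the way to the transition state C11 has become more negative by 0.15 e: the largest such shift among the named atoms. C10 is the methyl carbon of the ethyl group, next to C8, and it ends as a methylene end of ethylene. The computed charges show that the largest shift toward positive charge among the named atoms on the way to the transition state is C10's: 0.11 e. About half of the shift in charge on the named atoms is done by the transition state.

Again reactant end, transition state, product end of the path: the Wiberg orders (IAO basis, at B3LYP-D3(BJ)/def2-SVP) of the bonds that change: C11-H10 0.00, 0.41, 0.92; O2-H9 0.06, 0.65, 0.83; C10-H10 0.96, 0.51, 0.00; C8-C3 0.97, 0.47, 0.00; O9-H9 0.81, 0.21, 0.04; C8-C10 1.03, 1.31, 2.03; C3-O9 0.99, 1.43, 1.83; C11-O2 1.83, 1.20, 1.00.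

O9-H9 is the bond within the hydroxyl group of the alcohol, and C11-H10 joins a methyl hydrogen to the aldehyde carbon. By the computed bond orders, at the transition state O9-H9, which breaks, has gone through 78% of its change in bond order, the most among the bonds that form or break, and C11-H10, which forms, through 45%, the least. The Wiberg orders of an atom's own changing bonds, summed at the reactant end of the path, then at the transition state, then at the product end: C11 (C11-H10 and C11-O2): 1.83, 1.61, 1.92, with its lowest value at the transition state; C10 (C10-H10 and C8-C10): 1.99, 1.82, 2.03, with its lowest value at the transition state.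

For this transfer of H9 and H10 with release of ethylene, the calculation gives a barrier of 83.2 kcal/mol in electronic energy above the minimum at the reactant end of the path at ωB97M-V/def2-TZVP//B3LYP-D3(BJ)/def2-SVP in the gas phase.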